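Let us begin with what we can read off the board: `[CH2:7]=[N+:9]=[N-:3].C1COC([C:5]#[CH:1])O1>>C1COC([C:5]2=[CH:1][CH2:7][N:9]=[N:3]2)O1`. On the left stands the diazo compound `[CH2:7]=[N+:9]=[N-:3]`, with two hydrogens on its carbon C7. Its partner is the alkyne `[CH:1]#[C:5]C1OCCO1`, with a hydrogen on C1 and a five-membered ring holding two oxygens on C5. We make one change, and we make it right on a reacting atom: one hydrogen on C7 gives way to an acetyl group, and that gives us `CC(=O)[CH:7]=[N+:9]=[N-:3]` with the same alkyne. Two bonds form, C7-C1 and N3-C5, and the product `C1=C(C2OCCO2)N=NC1` carries a new five-membered ring.

From the structures one would expect the filled orbital of the diazo unit to do the main work against the empty orbital of the alkyne. The forecaster reasoned that anything taking electron density from C7 should slow the reaction. The forecaster argued that the acetyl group would pull density out of the dipole by conjugation and would lower the energy of that filled orbital. The forecaster thought this conjugation would also stabilize the reactant itself, and that extra energy would have to be spent at the transition state. The forecaster expected the hydrogen member to have the lower barrier, and it guessed a value for the gap.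

For the numbers we now write up, energies are given in electronic energy at ωB97M-V/def2-TZVP//B3LYP-D3(BJ)/def2-SVP in the gas phase and a barrier is counted from the complex of the two partners, unless something else is named. The blind forecast that the hydrogen member would have the lower barrier holds: the barrier in electronic energy above the complex of the two partners at ωB97M-V/def2-TZVP//B3LYP-D3(BJ)/def2-SVP in the gas phase for the acetyl member, 21.8 kcal/mol, is higher than that for the hydrogen member, 18.1 kcal/mol. On the size of the gap, the blind forecast of 3.5 kcal/mol for the gap by which the hydrogen member would lie below the other, both barriers taken in electronic energy above the complex of the two partners at ωB97M-V/def2-TZVP//B3LYP-D3(BJ)/def2-SVP in the gas phase, came out 0.2 kcal/mol too small, which counts as a hit. Going from one member to the other, the barrier in electronic energy above the complex of the two partners at ωB97M-V/def2-TZVP//B3LYP-D3(BJ)/def2-SVP in the gas phase of the acetyl member lies 3.7 kcal/mol above that of the hydrogen member. For a second look, the hydrogen member has a barrier for the hydrogen member of 16.8 kcal/mol in electronic energy above the complex of the two partners at B3LYP-D3(BJ)/def2-SVP in the gas phase. The acetyl member comes to a barrier for the acetyl member of 20.3 kcal/mol in electronic energy above the complex of the two partners at B3LYP-D3(BJ)/def2-SVP in the gas phase.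

Now we walk through the two transition states, bond by bond. The acetyl group stands on C7. The next bond to ask about is C7-C1. C7-C1 at the transition state of the hydrogen member, 2.24 Å, is longer than that bond at the transition state of the acetyl member, 2.20 Å. Then we take N3-C5, which joins the terminal nitrogen to the carbon bearing the ring. N3-C5 at the transition state of the hydrogen member, 2.37 Å, is longer than that bond at the transition state of the acetyl member, 2.25 Å.

How far have these bonds come? Here by bond order is meant the Wiberg bond order in the IAO basis, at B3LYP-D3(BJ)/def2-SVP. The mean share of their change in bond order that the two forming bonds have made at the transition state of the hydrogen member, 26%, and that at the transition state of the acetyl member, 28%, are about the same. On the position along the path, the transition state is early in both members. And how evenly do the two forming bonds move? The synchronicity at the transition state of the acetyl member, 0.89, is larger than that at the transition state of the hydrogen member, 0.81. Where does the step end? The reaction energy in electronic energy between the minima at the two ends of the path at ωB97M-V/def2-TZVP//B3LYP-D3(BJ)/def2-SVP in the gas phase for the hydrogen member, -56.4 kcal/mol, is lower than that for the acetyl member, -46.2 kcal/mol.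

Does the N3-C5 distance at the transition state go along with the barrier in this pair?

In this pair the lower barrier in electronic energy above the complex of the two partners at ωB97M-V/def2-TZVP//B3LYP-D3(BJ)/def2-SVP in the gas phase goes with the longer N3-C5 distance at the transition state.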